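Look at the reactant first, `[H]/N=[CH:4]/[N:5]=[N:3]\[CH:6]=O`, and read what sits on the reacting atoms. In the middle stands an azo unit, N5 joined to N3 by a double bond, drawn in the cis arrangement. N5 is attached to C4, a carbon that also carries a hydrogen and a double bond to a terminal imino nitrogen. N3 is attached to C6, the carbon of a formyl group, with its own hydrogen and its carbonyl oxygen. Now look at the products, `[H]/N=[CH:4]/[CH:6]=O` and `[N:3]#[N:5]`. What has to happen? C6-N3 breaks, C4-N5 breaks, and C6-C4 forms, while the two nitrogen atoms leave as dinitrogen. The four reacting atoms make up a ring of four at the transition state.

What would you expect from the drawing alone? A forecaster who saw only the structures reasoned that the cis azo unit should let C4 and C6 swing toward each other while the two bonds to nitrogen lengthen. It expected no intermediate on the way, so the path should run in one continuous stage. The forecaster argued that the two carbons would have to be released from nitrogen to come within bonding distance, so that C4-N5 should change before C6-C4. On the height of the climb, the forecaster reasoned that the stable dinitrogen should help, yet that two strong bonds to carbon would have to be given up on the way. The forecaster concluded that the transition state should be central.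

Now you walk along the path. Two conventions come in here, each said once. For the energies, the level is B3LYP-D3(BJ)/def2-SVP in the gas phase and the energies are given in electronic energy, unless something else is named; a barrier is counted from the minimum at the reactant end of the path. For the bonds, the bond orders are of Wiberg's kind, in the IAO basis and the charges are IAO charges.

Where do the atoms stand at the reactant end of the stretch? Watch the distance between the two carbons and the two bonds to nitrogen: 1% into the stretch of the path in which the bonds change, the electronic energy at B3LYP-D3(BJ)/def2-SVP in the gas phase stands at 14.3 kcal/mol above the minimum at the reactant end of the path; C6-C4 is 2.43 Å long (bond order 0.03), C6-N3 is 1.45 Å long (0.96), C4-N5 is 1.54 Å long (0.95).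

How high is the top? The calculation finds a 52.4 kcal/mol barrier in electronic energy above the minimum at the reactant end of the path at B3LYP-D3(BJ)/def2-SVP in the gas phase. Beside it stands a 52.6 kcal/mol barrier in electronic energy above the minimum at the reactant end of the path at ωB97M-V/def2-TZVP//B3LYP-D3(BJ)/def2-SVP in the gas phase. On the height, the blind forecast of 36.0 kcal/mol for the barrier in electronic energy above the minimum at the reactant end of the path at B3LYP-D3(BJ)/def2-SVP in the gas phase was 16.4 kcal/mol too low.

Where on the stretch does that top lie? The transition state comes at 48% of the stretch of the path in which the bonds change. As to its position, the blind forecast that the transition state would be central holds: judged by how far the bond changes have come, the transition state is central.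

Which of the bonds has come how far there? Among the two bonds to nitrogen, C4-N5 is further along than C6-N3 at the transition state. Set against the new carbon-carbon bond, at the transition state, C6-C4 is less advanced than C4-N5. You can also ask where each bond passes its midpoint. In the calculation, C4-N5 reaches half of its change at 41% of the stretch of the path in which the bonds change, and C6-C4 reaches half of its change at 56% of that stretch. The sequence along the whole path is a separate question: the blind forecast that C4-N5 would change before C6-C4 along the path has the numbers leaning its way: they put C4-N5 ahead, though not by enough on every measure for a firm call.

Now go to the product end and look at the same three distances again, with dinitrogen on its way out and the imino-aldehyde chain in place: 97% into the stretch of the path in which the bonds change, the electronic energy at B3LYP-D3(BJ)/def2-SVP in the gas phase stands at 25.2 kcal/mol below the minimum at the reactant end of the path; C6-C4 is 1.62 Å long (bond order 0.91), C6-N3 is 2.29 Å long (0.05), C4-N5 is 2.35 Å long (0.04).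

One question remains, the number of stages between these two ends. The blind forecast that the path would run in one stage holds: the path runs in one stage.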